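What has to happen to the bonds in this step, `O=[C:7]1[CH2:3]/[C:5](=C\OC(F)(F)F)[O:8]1>>O=[C:7]=[CH2:3].FC(F)(F)OC=[C:5]=[O:8]`?

Two bonds have to break, C3-C5 and C7-O8, and no bond forms between atoms that were unbonded. As drawn, from left to right, this step is a [2+2] cycloreversion of a 4-alkylidene beta-lactone to two ketenes.

Start with the reactant, `O=[C:7]1[CH2:3]/[C:5](=C\OC(F)(F)F)[O:8]1`. Its four-membered ring runs from C7 to C3, on to C5, on to O8 and back to C7. C7 is the carbonyl carbon of the lactone: it carries a doubly bonded oxygen outside the ring, and its two ring neighbours are C3 and O8. C3 is a methylene carbon with two hydrogens and no other substituent. C5 is the alkylidene carbon: it has single bonds to C3 and O8, and a double bond outside the ring joins it to an unlabelled carbon. That unlabelled carbon bears one hydrogen and a trifluoromethoxy group. O8 bears nothing beyond its two ring bonds.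

The two bonds that break are opposite sides of the ring, and the two remaining sides, C3-C7 and O8-C5, are the ones that change in the other direction. C3-C7 rises to a double bond, and O8-C5 rises to a double bond. The ring is gone, and two molecules stand in its place. One is the parent ketene, `O=[C:7]=[CH2:3]`, with C3 as its methylene end and C7 as its central carbon. The other is `FC(F)(F)OC=[C:5]=[O:8]`, a ketene with C5 as its central carbon, O8 as its oxygen and the trifluoromethoxy group on its end carbon.

On geometries from B3LYP-D3(BJ)/def2-SVP throughout: electronic energies in the gas phase, with barriers from the reactant at its lowest located minimum. At B3LYP-D3(BJ)/def2-SVP this step's barrier is 44.1 kcal/mol, at ωB97M-V/def2-TZVP 44.4 kcal/mol: a move by +0.3 kcal/mol. Among the 55 steps of its class computed alike the median move is +2.0 kcal/mol; between +0.8 kcal/mol and +3.6 kcal/mol lie eight of ten: this step lies under the lower end of that span. In eight of ten or more of these steps the class's median, added to the barrier at B3LYP-D3(BJ)/def2-SVP, gave the barrier at ωB97M-V/def2-TZVP to within 1.6 kcal/mol: on a next step of the class computed alike allow for that much. This step's own sum, 46.1 kcal/mol, misses its barrier at ωB97M-V/def2-TZVP by 1.7 kcal/mol: more than the allowance; with nothing added the two barriers lie 0.3 kcal/mol apart; this step is one of the 55 steps counted.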